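In `C[C:3]([OH:1])([C:9](=O)O)[C:5](CO)=[O:4]>>C[C:3](=[O:1])[C:5](CO)([OH:4])[C:9](=O)O`, the bonds C9-C5 and O4-H1 have to be made, and the bonds C3-C9 and O1-H1 have to be broken. What changes in this step is this: a carbon-carbon bond forms, a hydrogen-oxygen bond forms, a carbon-carbon bond breaks, a hydrogen-oxygen bond breaks, a carbon-oxygen single bond becomes a double bond and a carbon-oxygen double bond becomes a single bond; the class of this step holds steps that start from one molecule, taken from two public data sets and computed anew, that share one pattern of such changes with it. The sorting looks at the changing bonds and at which of them share an atom, at nothing beyond in the molecule; the members hold up to 10 non-hydrogen atoms.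

The reactant is an open-chain molecule, neutral as drawn, with no formal charge on any atom. Its carbon backbone runs from C9 through C3 and C5 to a hydroxymethyl carbon, and a methyl group branches off at C3. C3 is a saturated carbon with four non-hydrogen neighbours: the methyl carbon, the hydroxyl oxygen O1, the carboxylic acid carbon C9, and C5. C5 is a ketone carbon, directly joined to C3, and it carries the carbonyl oxygen O4 and the hydroxymethyl group. The hydroxyl group and the ketone group therefore stand on neighbouring carbons, and H1 is bound to O1. Neither C3 nor C5 bears a hydrogen atom.

In this one step the carboxylic acid group changes its carbon: C3-C9 breaks and C9-C5 forms. H1 changes its oxygen: O1-H1 breaks and O4-H1 forms. C3-O1 rises to a double bond, and C5-O4 drops to a single bond. At the saddle point the reacting atoms form a ring of six atoms.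

The product is an isomer of the reactant, with a ketone group at C3. Its carbon backbone runs from the methyl carbon through C3 and C5 to the hydroxymethyl carbon, and C5 is now the saturated carbon, bearing the new hydroxyl group and the carboxylic acid group as a branch.

B3LYP-D3(BJ)/def2-SVP for energies, geometries and harmonic frequencies alike, an ideal gas at 298.15 K and 1 atm; in this class one molecule passes through the saddle point, and barriers count from the minimum at the reactant end of the path. A free energy of activation holds more than the electronic barrier: the changes in zero-point energy and thermal enthalpy, and the entropy change times minus the temperature. The electronic barrier of this step, 40.5 kcal/mol, becomes 39.5 kcal/mol in free energy: the correction amounts to -1.0 kcal/mol. Counted over 162 of the class's steps, the correction has a median of -2.6 kcal/mol; the middle four fifths reach from -4.0 kcal/mol to -1.5 kcal/mol; the step told here lies over that range. With only the electronic barrier of a further step in hand: take off 2.6 kcal/mol, keep 1.4 kcal/mol as margin; at least four of five counted steps lay inside. 40.5 kcal/mol less 2.6 kcal/mol leaves 37.9 kcal/mol; computed: 39.5 kcal/mol; the gap, 1.6 kcal/mol, lies outside the margin.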